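`[Pd+:2]<-1(<-[P:6](CCC[P:4]1(c1ccccc1)c1ccccc1)(c1ccccc1)c1ccccc1)[CH2:3][CH2:5]c1cc(cc2[nH]c(cc21)C(=O)NC[C@H]1[C@H]2C[C@@H](CC1)C2(C)C)Cl`

Next to the palladium Pd2 sit the phosphorus atoms P4 and P6, each with its phenyl rings, and the methylene carbon C3, which is bonded onward to C5. C5 carries H5 and a chlorinated indole, whose amide arm ends in a bridged ring system with paired methyl groups. The whole step reads:

`[Pd+:2]<-1(<-[P:6](CCC[P:4]1(c1ccccc1)c1ccccc1)(c1ccccc1)c1ccccc1)[CH2:3][CH2:5]c1cc(cc2[nH]c(cc21)C(=O)NC[C@H]1[C@H]2C[C@@H](CC1)C2(C)C)Cl>>[PdH+:2]<-1<-2(<-[CH2:3]=[CH:5]2c2cc(Cl)cc3c2cc([nH]3)C(=O)NC[C@@H]2CC[C@H]3C(C)([C@@H]2C3)C)<-[P:4](CCC[P:6]1(c1ccccc1)c1ccccc1)(c1ccccc1)c1ccccc1`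

As drawn, the step is a beta-hydride elimination at cationic palladium. The ligands of Pd2 at the start include bis(diphenylphosphino)propane. The methylene bridge between P4 and P6 closes a ring through Pd2, and C3 closes a second ring with Pd2 and C5 in the way the end is drawn. OrbMol v2 (a neural network potential) gave both energies and geometries. In the drawing Pd2-H5 forms while C5-H5 breaks; C5 joins Pd2 as part of the bound alkene. In the end drawing C3 stays on Pd2 beside C5, and the indole hangs from C5. The chlorine, the indole ring, the amide arm and the bridged ring system carry no labels and keep their bonds throughout; attention belongs on the atoms around the metal. The walk stops at the first minimum, the transition state and the second minimum, and the drawing leaves several matters open.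

Does H5 already feel the metal before the step begins? The drawing omits it, but at the start H5 and C5 are already held by Pd2, an agostic contact. How far has the hydrogen travelled when the saddle point is reached? In the first minimum C5-H5 is 1.20 Å, at the saddle point 1.70 Å. Pd2-H5 passes from 1.59 Å at the saddle to 1.56 Å in the second minimum. Does C5 stay on the metal while its hydrogen leaves? Pd2-C5 is 2.35 Å in the first minimum and 2.30 Å at the saddle point. What becomes of the other carbon and of the bond between the pair? Pd2-C3 is 2.04 Å in the first minimum, 2.15 Å at the saddle point and 2.31 Å in the second minimum. C3-C5 comes to 1.41 Å at the transition state, against 1.49 Å in the first minimum and 1.36 Å in the second minimum. How do the phosphorus atoms respond to the incoming hydrogen? Pd2-P6 passes from 2.35 Å in the first minimum to 2.29 Å at the transition state and to 2.24 Å in the second minimum. Pd2-P4 passes from 2.25 Å in the first minimum to 2.33 Å in the transition state and to 2.36 Å in the second minimum. Which groups face each other across the metal? At the start C3 stands across Pd2 from P6, at the end the former H5 from P4, and no rearranged form was computed. Where does the hydrogen settle relative to P6? The angle P6-Pd2-H5 is 86° in the transition state and 73° in the second minimum. What charge does the system carry, and what stands beside it? The whole is a cation with one charge, treated without a counterion.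

The energies come next, and their origin comes first. OrbMol v2 imitates ωB97M-V/def2-TZVPD, and a small network taught at that level on like steps corrected its electronic energies. Electronic energies hold no zero-point energy, while a hydrogen moves in this step. Counting starts at the starting minimum, in gas-phase electronic energy. From that zero the path makes a climb of 5.0 kcal/mol to the saddle point. The barrier rests on one initial conformer. The step ends 2.9 kcal/mol above its start. In one direction, forward or back, the barrier is near the error of the method. Just this one step of the cycle was calculated.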